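`COC(=O)[C:4]1=[C:7](Cl)[C@@H:9]2CC[C@H:1]1[C:2]2=[O:8]`

The bonds at stake are C9-C2 and C1-C2, and the step as drawn is `COC(=O)[C:4]1=[C:7](Cl)[C@@H:9]2CC[C@H:1]1[C:2]2=[O:8]>>COC(=O)[C:4]1=[CH:1]CC[CH:9]=[C:7]1Cl.[C-:2]#[O+:8]`.

As drawn, from left to right, this step is a cheletropic loss of carbon monoxide from a cyclic ketone to a diene.

What is the molecule on the left? It is a bridged bicycle: a six-membered carbocycle spanned by a single carbonyl carbon. The bridgeheads C1 and C9 each carry one hydrogen. Three links join them: two methylene groups, the pair C4 and C7, and C2 alone. C4 and C7 share a double bond, with the methyl ester group on C4 and a chlorine atom on C7. C2 bears the carbonyl oxygen O8.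

What stands on the right? Two separate molecules. One is carbon monoxide, with a triple bond between C2 and O8, a formal negative charge on C2 and a formal positive charge on O8. The other is a six-membered carbocycle with two double bonds.

Which bonds are gone, and which are new? C9-C2 and C1-C2 break, two bonds in all, and C2 is then bound to O8 alone. No pair of atoms that was apart in the reactant becomes joined. C9-C7 rises to a double bond, and C4-C1 rises to a double bond. C7-C4 drops to a single bond. C2-O8 is drawn double on the left and triple on the right.

Electronic energies in the gas phase are used throughout; each reaction energy is taken between the separate, relaxed molecules of the two sides; one set of geometries, optimised at B3LYP-D3(BJ)/def2-SVP, serves both levels.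

This step's reaction energy reads 7.2 kcal/mol at M06-2X/def2-TZVP and 9.3 kcal/mol at ωB97M-V/def2-TZVP: the reaction energy shifts by +2.1 kcal/mol.

Within the class, over 454 counted steps, the shift has its median at +1.8 kcal/mol; +1.0 kcal/mol to +2.6 kcal/mol holds eight of ten; this step, one of those counted, lies inside that span.

For a further step in this class, the class's rule gives that step's reaction energy at ωB97M-V/def2-TZVP as the one at M06-2X/def2-TZVP plus 1.8 kcal/mol, give or take 0.8 kcal/mol, as far as that span reaches from the median; the margin is on the shift between the two levels alone, not on how accurate either level is.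

This step by the rule: 7.2 kcal/mol plus 1.8 kcal/mol comes to 9.0 kcal/mol, where ωB97M-V/def2-TZVP gives 9.3 kcal/mol, 0.3 kcal/mol away, inside the margin.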